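What actually happens to the atoms in `COC[C:3](=[O:8])[Si:6](C)(C)C>>COC[C:3][O:8][Si:6](C)(C)C` as the step runs from left to right?

Good question, and we can take it slowly. Begin at the reactant end, with `COC[C:3](=[O:8])[Si:6](C)(C)C`, and read the atoms one at a time. C3 is the carbonyl carbon: it holds O8 by a double bond, and it also carries a methoxymethyl group and Si6. Si6 carries three methyl groups, and its fourth bond goes to C3. O8 has no bond to Si6 at this end.

Now put the other side next to it, `COC[C:3][O:8][Si:6](C)(C)C`. There Si6 has the same three methyl groups, but its fourth bond goes to O8. C3 keeps the methoxymethyl group and O8, and nothing else is attached to it. Comparing the two drawings, Si6-O8 forms, Si6-C3 breaks, and C3-O8 drops to a single bond. The methoxymethyl group stands outside these changes: none of its bonds is drawn as forming or breaking. The step drawn here, read from left to right, is a 1,2-shift of silicon from carbon to oxygen in an acylsilane.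

What we follow from here on is Si6 and its two neighbours, C3 and O8. What follows is electronic energy at B3LYP-D3(BJ)/def2-SVP in the gas phase wherever nothing else is named, with each barrier counted from the minimum at the reactant end of the path. By bond order is meant the Wiberg bond order in the IAO basis, by charge the IAO charge. The atoms to look at are O8 and C3, each measured from Si6. In the calculation, at 1% of the stretch of the path in which the bonds change the electronic energy at B3LYP-D3(BJ)/def2-SVP in the gas phase is 29.6 kcal/mol above the minimum at the reactant end of the path, with Si6-O8 at 2.24 Å (bond order 0.11), Si6-C3 at 1.93 Å (0.78).

Stay with those same three atoms and turn to the top of the climb. Where does the transition state lie? The transition state comes at 33% of the stretch of the path in which the bonds change. And where do O8 and C3 stand from Si6 at that point? At 33% of the stretch of the path in which the bonds change the electronic energy at B3LYP-D3(BJ)/def2-SVP in the gas phase is 38.9 kcal/mol above the minimum at the reactant end of the path, with Si6-O8 at 1.89 Å (bond order 0.39), Si6-C3 at 2.04 Å (0.48). How high is the transition state? The calculation gives a barrier of 38.9 kcal/mol in electronic energy above the minimum at the reactant end of the path at B3LYP-D3(BJ)/def2-SVP in the gas phase. Beside it stands a barrier of 31.2 kcal/mol in electronic energy above the minimum at the reactant end of the path at ωB97M-V/def2-TZVP//B3LYP-D3(BJ)/def2-SVP in the gas phase. Measured by bond order, where does the transition state stand? The two forming and breaking bonds have made 50% of their change in bond order at the transition state, on average: by that measure (under 40% early, over 60% late) it is central; where it lies on the way, in per cent of the stretch, is another measure.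

The path has a single stage. Now look once more at Si6-O8 and Si6-C3, toward the close of the stretch. At 98% of the stretch of the path in which the bonds change the electronic energy at B3LYP-D3(BJ)/def2-SVP in the gas phase is 32.9 kcal/mol above the minimum at the reactant end of the path, with Si6-O8 at 1.77 Å (bond order 0.61), Si6-C3 at 2.46 Å (0.08). At 98% of that stretch the path is not yet at its end: the energy there lies 2.2 kcal/mol above the minimum at the product end of the path. The step carries a 30.7 kcal/mol reaction energy in electronic energy between the minima at the two ends of the path at B3LYP-D3(BJ)/def2-SVP in the gas phase. On the same geometries the more reliable ωB97M-V/def2-TZVP gives this step a reaction energy of +23.7 kcal/mol.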